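The bonds to be broken in `Fc1cc(F)cc(-c2ccccc2[C:4]2=[CH:5][C:8](=[O:10])[C:3](=[O:2])[O:6]2)c1>>Fc1cc(F)cc(-c2ccccc2[C:4]([CH:5]=[C:8]=[O:10])=[O:6])c1.[C-:3]#[O+:2]` are O6-C3 and C3-C8, and the drawing joins no new pair of atoms. The step drawn here, read from left to right, is a loss of carbon monoxide from a furan-2,3-dione to an alpha-oxoketene. The left side is one molecule, built on a five-membered ring of C4, C5, C8, C3 and O6. Within that ring, C4 and C5 share a double bond, C8 carries O10 as a ketone oxygen, and C3 carries O2 as the carbonyl oxygen of a cyclic ester whose ring oxygen is O6. C5 bears one hydrogen. C4 bears a phenyl ring, and an ortho position of that ring holds a second phenyl ring with fluorine on both meta positions. The right side is two molecules. One is an open chain that runs O6, C4, C5, C8, O10, with C4 as a ketone carbon and C8 as the central carbon of a ketene unit, carrying two double bonds. The other is carbon monoxide, made of C3 and O2, drawn with a formal negative charge on C3 and a formal positive charge on O2. Of the five ring atoms, four stand in the open chain and C3 stands apart. O6-C4 rises to a double bond, and so does C8-C5. C5-C4 drops to a single bond. C3-O2 rises to a triple bond. O6 is a ring oxygen on the left and a terminal carbonyl oxygen on the right. Throughout this class one molecule becomes two; both reaction energies are differences between the separate, relaxed molecules of the two sides, product side less reactant side; geometries, harmonic frequencies and energies are all computed at B3LYP-D3(BJ)/def2-SVP in the gas phase. This step's reaction energy: 21.6 kcal/mol in electronic energy, 17.0 kcal/mol with zero-point energy; the correction is -4.6 kcal/mol. The correction is a change in zero-point energy, the energy that every vibration keeps even at absolute zero: where one molecule splits, some of its vibrations turn into translation and rotation of the two parts, which takes from the product side's zero-point energy. Over all 8,144 computed steps in which one molecule becomes two, whatever their class, none larger than 24 non-hydrogen atoms, -3.8 kcal/mol is the median correction, and from -5.0 kcal/mol to -2.4 kcal/mol lie four in five; for a step whose class is not counted, that gives: electronic reaction energy less 3.8 kcal/mol, margin 1.4 kcal/mol. Among 350 counted steps of this class the median correction is -4.3 kcal/mol; -4.5 kcal/mol to -3.9 kcal/mol holds four in five; this step lies under that range. The finer rule puts the reaction energy with zero-point energy of a further step of the class at its electronic reaction energy less 4.3 kcal/mol, margin 0.4 kcal/mol (how far that range reaches from its median); a margin here is on the correction alone, not on the reaction energy's own accuracy. On this step, by the count of molecules alone, 21.6 kcal/mol less 3.8 kcal/mol gives 17.8 kcal/mol, 0.8 kcal/mol from the computed 17.0 kcal/mol: inside the count's margin of 1.4 kcal/mol. By the class's rule the estimate is 21.6 kcal/mol less 4.3 kcal/mol, or 17.3 kcal/mol: a gap of 0.3 kcal/mol to the computed 17.0 kcal/mol, inside that rule's margin of 0.4 kcal/mol; on this step the class's rule is the closer of the two; since the class's margin is the longer side of the class's range, a step beyond the end nearer the median can still lie inside that margin. B3LYP-D3(BJ)/def2-SVP puts this step's electronic reaction energy too high: on the same geometries ωB97M-V/def2-TZVP gives +13.5 kcal/mol.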